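Look at the structure with me, and begin where the forecaster began. The forecaster thought at once of a six-electron shift running across a diene whose two alkene ends are linked through saturated carbons. Here is the reactant with its labels, `CC[C@:1](C)([CH2:6][CH:9]=[CH2:5])[CH:3]=[CH2:8]`, and here is what it becomes, `CC/[C:1](C)=[CH:3]/[CH2:8][CH2:5][CH:9]=[CH2:6]`.

What can you read off the drawing yourself? C1 carries four carbon groups: a methyl group, an ethyl group, the vinyl arm through C3 and the allyl arm through C6. The bond C6-C1 breaks. The bond C5-C8 forms between the two terminal methylene ends. C1-C3 rises to a double bond and C9-C6 rises to a double bond. C3-C8 drops to a single bond and C5-C9 drops to a single bond. The reacting atoms form a ring of six atoms at the transition state, and the shape treated here is the boat.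

How did the forecaster get from there to numbers? The forecaster reasoned that the quaternary C1 would let go of C6 readily. It reasoned that the alkene gained at C1 should be better stabilised than the terminal one given up. The forecaster expected the substitution at C1 to bring the barrier down, and it expected the boat shape to put a penalty back on top. The forecaster concluded that the barrier should come from a chair value for such a diene plus that penalty. For the geometry, the forecaster expected C5-C8 to be long at the saddle point, and it expected C6-C1 to be stretched further still. The forecaster judged that the bond-order changes would be about midway on average, so it expected a central transition state.

Now to the calculation, one thing at a time. Take the geometry of the forming bond. The optimised saddle point has C5-C8 measuring 2.30 Å at the transition state, and the same contact ends as C5-C8 measuring 1.55 Å at the product end of the path. The blind forecast of 2.15 Å for C5-C8 at the transition state is 0.15 Å shorter than the calculated value and counts as a hit.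

What about the breaking bond? It starts as C6-C1 measuring 1.56 Å at the reactant end of the path, and the saddle point shows C6-C1 measuring 2.28 Å at the transition state. For this second distance, the forecast of 2.25 Å for C6-C1 is 0.03 Å shorter than the calculated value and counts as a hit. Set side by side, C5-C8 at the transition state, 2.30 Å, and C6-C1, 2.28 Å, are about the same.

How far along are these two bonds? A word on definitions is needed here: charges are IAO charges and bond orders are Wiberg bond orders in the IAO basis, at B3LYP-D3(BJ)/def2-SVP. The computed structure has C5-C8 with a bond order of 0.35 at the transition state and C6-C1 with a bond order of 0.36. In terms of progress, C5-C8 has covered 35% of the way to its product bond order, while C6-C1 has covered 63% of the way to its product bond order. You can also ask about the four bonds of the two allyl pieces. They appear as C9-C6 with a bond order of 1.48, C1-C3 with a bond order of 1.41 and C5-C9 with a bond order of 1.50, and the remaining one is C3-C8 with a bond order of 1.51. As for the path, the path runs in one stage. Over the pair of sigma bonds, on average the two forming and breaking bonds stand at 49% of their change in bond order at the transition state. On where the saddle point lies along the way: the blind forecast that the transition state would be central holds: this is a central transition state.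

Only now do we need energies, and you must know the convention: energies are given in electronic energy at ωB97M-V/def2-TZVP//B3LYP-D3(BJ)/def2-SVP in the gas phase, unless something else is named, and a barrier is counted from the reactant at its lowest located minimum. What separates the two sides? The calculation finds a reaction energy of -1.5 kcal/mol in electronic energy between the separate, relaxed molecules of the two sides at ωB97M-V/def2-TZVP//B3LYP-D3(BJ)/def2-SVP in the gas phase. Does a surrounding medium matter to the climb? In one continuum model, going from the gas phase to the SMD (solvation model based on density) continuum model of toluene at B3LYP-D3(BJ)/def2-SVP, in electronic energy, moves the barrier, counted from the reactant at its lowest located minimum, by 0.4 kcal/mol, which counts as about the same. In another, going from the gas phase to the SMD (solvation model based on density) continuum model of acetonitrile at B3LYP-D3(BJ)/def2-SVP, in electronic energy, moves the barrier, counted from the reactant at its lowest located minimum, by 0.6 kcal/mol, which counts as about the same. How high is the climb itself? On the geometry's own functional you get a 38.4 kcal/mol barrier in electronic energy above the reactant at its lowest located minimum at B3LYP-D3(BJ)/def2-SVP in the gas phase. A second functional returns a 45.4 kcal/mol barrier in electronic energy above the reactant at its lowest located minimum at M06-2X/6-31G(d)//B3LYP-D3(BJ)/def2-SVP in the gas phase. The reference treatment yields a 47.0 kcal/mol barrier in electronic energy above the reactant at its lowest located minimum at ωB97M-V/def2-TZVP//B3LYP-D3(BJ)/def2-SVP in the gas phase. Against that value, the blind forecast of 39.0 kcal/mol for the barrier in electronic energy above the reactant at its lowest located minimum at ωB97M-V/def2-TZVP//B3LYP-D3(BJ)/def2-SVP in the gas phase lies 8.0 kcal/mol under the calculated value.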